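`[H]/[N:5]=[CH:2]/[C:6](C(=C)N)=[CH2:8]`

Two bonds have to break here, C6-C2 and C8-H8, and one has to form, N5-H8. The starting material is `[H]/[N:5]=[CH:2]/[C:6](C(=C)N)=[CH2:8]`. In it C2 is the imine carbon, double-bonded to N5 and singly bonded to C6. C6 bears a terminal methylene, C8, and also the aminovinyl group, which takes no part in the bond changes. H8 is one of the two hydrogens on C8.

Reading the drawing forward: H8 leaves C8 and goes to N5, and the imine unit comes away from C6. What is left of the carbon skeleton has lost a substituent at C6 and a hydrogen at C8. C6-C8 rises to a triple bond as drawn, giving the enyne `C#CC(=C)N`. The other fragment is `[CH-:2]=[NH2+:5]`, with a formal positive charge on N5, which now bears two hydrogens, and a formal negative charge on C2. One neutral molecule is split into an alkyne and a small charge-separated fragment.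

For somebody who reads such a result with a synthesis in mind, the questions are plain. How high is the barrier for this fragmentation? How much does the number depend on the level that is chosen for the energy? And what does the reaction energy look like at each of them?

A word on conventions comes before any energy: what follows is electronic energy at B3LYP-D3(BJ)/def2-SVP in the gas phase wherever nothing else is named, with each barrier counted from the minimum at the reactant end of the path. The saddle point and the minima on either side of it were optimised at that level, and every other level enters as a single point on those structures.

For the geometry's own level the result is an 86.9 kcal/mol barrier in electronic energy above the minimum at the reactant end of the path at B3LYP-D3(BJ)/def2-SVP in the gas phase. The products lie at a 70.5 kcal/mol reaction energy in electronic energy between the minima at the two ends of the path at B3LYP-D3(BJ)/def2-SVP in the gas phase.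

Now the same functional with its dispersion term left off, in the same basis set. The climb comes out as an 86.5 kcal/mol barrier in electronic energy above the minimum at the reactant end of the path at B3LYP/def2-SVP//B3LYP-D3(BJ)/def2-SVP in the gas phase, and in electronic energy in the gas phase, the change from B3LYP-D3(BJ)/def2-SVP to B3LYP/def2-SVP//B3LYP-D3(BJ)/def2-SVP moves the barrier, counted from the minimum at the reactant end of the path, by 0.5 kcal/mol, which counts as about the same. The energy of the step is a 68.7 kcal/mol reaction energy in electronic energy between the minima at the two ends of the path at B3LYP/def2-SVP//B3LYP-D3(BJ)/def2-SVP in the gas phase.

Next come the two levels with the triple-zeta basis set. One of them yields an 87.5 kcal/mol barrier in electronic energy above the minimum at the reactant end of the path at M06-2X/def2-TZVP//B3LYP-D3(BJ)/def2-SVP in the gas phase, beside a 68.7 kcal/mol reaction energy in electronic energy between the minima at the two ends of the path at M06-2X/def2-TZVP//B3LYP-D3(BJ)/def2-SVP in the gas phase. Against the starting level, in electronic energy in the gas phase, the change from B3LYP-D3(BJ)/def2-SVP to M06-2X/def2-TZVP//B3LYP-D3(BJ)/def2-SVP moves the barrier, counted from the minimum at the reactant end of the path, by 0.6 kcal/mol, which counts as about the same.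

The remaining level has an 87.8 kcal/mol barrier in electronic energy above the minimum at the reactant end of the path at ωB97M-V/def2-TZVP//B3LYP-D3(BJ)/def2-SVP in the gas phase, beside a 68.7 kcal/mol reaction energy in electronic energy between the minima at the two ends of the path at ωB97M-V/def2-TZVP//B3LYP-D3(BJ)/def2-SVP in the gas phase. As for its shift, in electronic energy in the gas phase, the change from B3LYP-D3(BJ)/def2-SVP to ωB97M-V/def2-TZVP//B3LYP-D3(BJ)/def2-SVP moves the barrier, counted from the minimum at the reactant end of the path, by 0.9 kcal/mol, which counts as about the same.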